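A: Start from `C[N:8](N)[C:4](=O)C[NH:7][C:5](=O)O`. N8 carries a methyl group and an amino group and is bonded to the carbonyl carbon C4. One methylene group links C4 to N7, which bears a hydrogen. N7 is in turn bonded to C5, the carbon of a carboxyl group.

B: And the products?

A: `O=[C:4]1C[NH:7]1` and `C[N:8](N)[C:5](=O)O`. In the small product, C4, the methylene carbon and N7 make a ring of three atoms, with the carbonyl oxygen still on C4. In the other product, N8 keeps its methyl and amino groups and holds C5 with its carboxyl oxygens.

B: So the two nitrogens trade carbons. Which bonds does that take?

A: N8-C5 forms and N7-C4 forms. N7-C5 breaks and N8-C4 breaks. Two bonds form, two break, and every one of them joins a nitrogen to a carbonyl carbon.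

B: What shape does the saddle point have?

A: The reacting atoms N8, C4, N7 and C5 form a ring of four atoms there. That saddle point and the minima on both sides were optimised at B3LYP-D3(BJ)/def2-SVP; each other level is a single point on those geometries.

B: Then two questions. How high is the barrier at the geometry's own level? What do the other levels give for it?

A: A convention before any number: energies are given in electronic energy at B3LYP-D3(BJ)/def2-SVP in the gas phase, unless something else is named, and a barrier is counted from the minimum at the reactant end of the path.

B: Go on, the own level to begin with.

A: The calculation finds a barrier of 84.5 kcal/mol in electronic energy above the minimum at the reactant end of the path at B3LYP-D3(BJ)/def2-SVP in the gas phase.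

B: The same name without the dispersion term?

A: There the result is a barrier of 86.7 kcal/mol in electronic energy above the minimum at the reactant end of the path at B3LYP/def2-SVP//B3LYP-D3(BJ)/def2-SVP in the gas phase.

B: And the remaining level?

A: It yields a barrier of 81.6 kcal/mol in electronic energy above the minimum at the reactant end of the path at ωB97M-V/def2-TZVP//B3LYP-D3(BJ)/def2-SVP in the gas phase.

B: What of the reaction energies, in the same order?

A: The step comes out with a reaction energy of 49.9 kcal/mol in electronic energy between the minima at the two ends of the path at B3LYP-D3(BJ)/def2-SVP in the gas phase. Next stands a reaction energy of 49.0 kcal/mol in electronic energy between the minima at the two ends of the path at B3LYP/def2-SVP//B3LYP-D3(BJ)/def2-SVP in the gas phase. The remaining level has a reaction energy of 47.4 kcal/mol in electronic energy between the minima at the two ends of the path at ωB97M-V/def2-TZVP//B3LYP-D3(BJ)/def2-SVP in the gas phase.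

B: Now the shifts in the barrier. What does the dispersion term do?

A: As computed, at B3LYP-D3(BJ)/def2-SVP, in electronic energy, the D3(BJ) dispersion term lowers the barrier, counted from the minimum at the reactant end of the path, by 2.2 kcal/mol.

B: And the change of level?

A: Going from B3LYP-D3(BJ)/def2-SVP to ωB97M-V/def2-TZVP//B3LYP-D3(BJ)/def2-SVP, in electronic energy in the gas phase, lowers the barrier, counted from the minimum at the reactant end of the path, by 2.9 kcal/mol.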